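At the reactant end of the path sits the selenoxide `C[Se@@](=O)CCc1cccc(C(F)(F)F)c1`, and what I want from it is a plain count of what has to change. The step as drawn, with the reacting atoms labelled, is `C[Se@@:6](=[O:4])[CH2:8][CH2:5]c1cccc(C(F)(F)F)c1>>C[Se:6][OH:4].FC(F)(F)c1cccc([CH:5]=[CH2:8])c1`. As drawn, from left to right, this step is a selenoxide syn elimination.

On the left side, Se6 carries a methyl group, the oxygen O4 and the methylene carbon C8. C8 is joined to C5, and C5 carries the aryl ring, with its trifluoromethyl group meta to the chain. C5 also carries the hydrogen H5 and a second hydrogen, which stays where it is. On the right there are two molecules: `C[Se:6][OH:4]`, in which selenium keeps its methyl group and O4 now carries the former H5, and the alkene `C=Cc1cccc(C(F)(F)F)c1`.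

The bond list is short. H5-O4 forms, H5-C5 breaks and C8-Se6 breaks, Se6-O4 drops to a single bond, and C5-C8 rises to a double bond. The methyl group and the aryl ring come through unchanged in the drawing, so they are bystanders as far as that list goes. What the drawing leaves open is how high the top stands and how the bonds share the work, and that is a job for the calculation.

Two conventions hold from here on. Unless something else is named, an energy here is an electronic energy at B3LYP-D3(BJ)/def2-SVP in the gas phase and a barrier is counted from the minimum at the reactant end of the path. Bond orders are Wiberg bond orders in the IAO basis and charges are IAO charges.

Look at H5, with C5 on one side and O4 on the other, and at C8-Se6. In the calculation, at 1% of the stretch of the path in which the bonds change, the electronic energy at B3LYP-D3(BJ)/def2-SVP in the gas phase is 6.1 kcal/mol above the minimum at the reactant end of the path, with H5-O4 at 1.99 Å (bond order 0.06), H5-C5 at 1.11 Å (0.86), C8-Se6 at 2.07 Å (0.81).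

The path has a single stage. Where on the way does the transition state lie? The transition state lies at 39% of the stretch of the path in which the bonds change. And how high is it? The calculation gives a barrier of 18.2 kcal/mol above the minimum at the reactant end of the path, in electronic energy at B3LYP-D3(BJ)/def2-SVP in the gas phase. Beside it stands a barrier of 24.5 kcal/mol above the minimum at the reactant end of the path, in electronic energy at ωB97M-V/def2-TZVP//B3LYP-D3(BJ)/def2-SVP in the gas phase.

Now the hydrogen itself. Do H5-C5 and H5-O4 change together, or one after the other? Along the path H5-C5 and H5-O4 change together. How far along is each of the two at the transition state? At the transition state, H5-C5 and H5-O4 are about equally far along. And where on the stretch does C8-Se6 make its change? C8-Se6 reaches half of its change at 45% of the stretch of the path in which the bonds change.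

Back to H5, between C5 and O4, and to C8-Se6. On this stretch, at 50% of the stretch of the path in which the bonds change, the electronic energy at B3LYP-D3(BJ)/def2-SVP in the gas phase is 12.1 kcal/mol above the minimum at the reactant end of the path, with H5-O4 at 1.02 Å (bond order 0.70), H5-C5 at 1.67 Å (0.16), C8-Se6 at 2.41 Å (0.35).

Then the path goes on beyond the point at 50% of that stretch: the energy there is still 18.2 kcal/mol above the minimum at the product end of the path. For the step as a whole, the calculation gives a reaction energy that comes to -6.1 kcal/mol between the minima at the two ends of the path, in electronic energy at B3LYP-D3(BJ)/def2-SVP in the gas phase.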